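A: On the left of `c1(N)c2c(F)cn(c2[n:2]cc1)[C@H]1[C@H](O)[C@@H]([C@@H](CO)O1)O.C[CH2:9][Br:5]>>c1(F)cn([C@@H]2O[C@@H]([C@@H](O)[C@H]2O)CO)c2[n+:2]([CH2:9]C)ccc(c12)N.[Br-:5]`, C9 carries a methyl group and Br5, while N2 is a ring nitrogen with no substituent of its own.

B: What stands next to N2?

A: On one side is a ring carbon bearing hydrogen. On the other is a fusion carbon, bonded to the ring nitrogen that carries the sugar. The amino group sits opposite N2 in the six-membered ring, and the fluorine sits on the five-membered ring.

B: And on the right?

A: N2 bears the ethyl group and a formal positive charge, and bromide stands alone. Between the two sides, N2-C9 forms and C9-Br5 breaks.

A: The change drawn is a halide displacement at carbon by a pyridine-type nitrogen.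

B: How high is the barrier? In which kind of energy, and from which zero?

A: For the numbers here, gas-phase electronic energy is meant, measured from the separate molecules, where nothing else is named. Both geometries and energies were computed with a neural network potential named OrbMol v2.

B: Then what is the figure for this saddle point?

A: The computation yields a barrier that comes to 23.4 kcal/mol above the separated molecules, in electronic energy. The path started from a single initial conformer.

B: Which other kind of energy is available, and how are its soft vibrations treated?

A: Free energy, with low modes after Grimme: the entropy of each vibration lies between that of a harmonic oscillator and that of a free rotor, the softer vibrations standing closer to the rotor, while zero-point energy and enthalpy stay harmonic. In free energy (low modes after Grimme, 298 K, 1 atm), the barrier from the separate molecules stands 13.2 kcal/mol higher than in electronic energy.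

B: And the value itself?

A: The same saddle point has a barrier that comes to 36.6 kcal/mol above the separate molecules, in free energy.

B: Those two share one zero. Which other zero is there?

A: The two partners in contact. For the electronic energy, the calculation also has a barrier that comes to 29.3 kcal/mol above the complex of both partners, in electronic energy. From the partners' complex the electronic barrier is 5.9 kcal/mol higher than from the isolated molecules.

B: And the free-energy counterpart?

A: That one is a barrier that comes to 29.6 kcal/mol above the two partners' complex, in free energy. The potential approximates ωB97M-V/def2-TZVPD.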